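`C[C:9](N)([N:7]=[C:6](C)C)[OH:3]`

I begin with the ring. Four atoms carry every change here: C9, N7, C6 and O3. In the reactant `C[C:9](N)([N:7]=[C:6](C)C)[OH:3]` the hydroxyl oxygen O3 is bonded to C9. C9 is bonded to N7, and N7 is double-bonded to C6. O3 and C6 are not bonded. In the product `C/[C:9](N)=[N:7]/[C:6](C)(C)[OH:3]` the hydroxyl group is bonded to C6.

I list the bonds. C9-O3 breaks. C6-O3 forms. C9-N7 rises to a double bond. C6-N7 drops to a single bond. That makes four changes around one ring of four atoms, and the hydrogen stays on O3 on both sides.

Now the neighbours. C9 bears a methyl group and an amino group. C6 bears two methyl groups. N7 has nothing but its two carbons.

What do I want to know? How distant is O3 from each carbon at the saddle point? Which of the two oxygen bonds has changed by the greater share? What has become of the two bonds to N7? How much charge does the hydroxyl oxygen carry there?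

I take distances before anything else. The calculation gives lengths of 2.44 Å for C9-O3 and 2.26 Å for C6-O3 at the transition state.

Lengths alone do not tell me shares of change. I need bond orders, and a definition comes with them: by bond order is meant the Wiberg bond order in the IAO basis, by charge the IAO charge, at B3LYP-D3(BJ)/def2-SVP on the data set's geometries. The calculation finds C9-O3 with a bond order of 0.19 at the transition state and C6-O3 with a bond order of 0.24. I set each against its own change between the two sides: C9-O3 stands at 83% of its change in bond order, and C6-O3 stands at 24% of its change in bond order. I commit to the comparison: at the transition state, C9-O3 is further along than C6-O3.

Next, the two bonds to nitrogen. The calculation gives C9-N7 with a bond order of 1.30 at the transition state and C6-N7 with a bond order of 1.56.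

Then the charge question. The oxygen comes out as O3 with a charge of -0.89 e. The two carbons beside it come out as C9 with a charge of 0.39 e and C6 with a charge of 0.30 e.

Which side does this saddle point look like? The calculation says that on average the two forming and breaking bonds stand at 54% of their change in bond order, and the saddle point is central.

Geometry is done. How high is the climb? I fix the convention for the energies: barriers are counted from the reactant as the data set optimised it on its own; unless something else is named they are given in electronic energy, in the gas phase, at B3LYP-D3/TZVP. Bond orders and charges are ours, at B3LYP-D3(BJ)/def2-SVP on the geometries of the RGD1 data set; the energies are that set's own, at B3LYP-D3/TZVP; the set assigned the saddle point to this reaction with a trained classifier, and it reports no path followed from it at a DFT level. The data set lists this step in the opposite direction: the side told here as the reactant is the one that it lists as the product, and the barrier told here is counted from the data set's own energies of the saddle point and of that side.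

For the forward direction the calculation gives a barrier of 46.7 kcal/mol in electronic energy at B3LYP-D3/TZVP in the gas phase (above the reactant as the data set optimised it on its own).

How do the two sides compare? The calculation gives a -12.9 kcal/mol reaction energy in electronic energy at B3LYP-D3/TZVP in the gas phase (between the molecules of the two sides, each as the data set optimised it on its own).

And the way back? The calculation gives a reverse barrier in electronic energy at B3LYP-D3/TZVP in the gas phase (above the product as the data set optimised it on its own) that comes to 59.6 kcal/mol.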